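Start with the two molecules side by side, every bond still as drawn. One is `C=[CH:1]CC1C=C1`, a terminal alkene whose inner vinyl carbon C1 carries the hydrogen H1 and a methylene group that leads to a three-membered ring with one double bond. The other is `N=[C:5]=[NH:6]`, where the carbon C5 is double-bonded to two nitrogens, one of them N6. The product is `[H]/N=[C:5](/[NH2:6])[C:1](=C)CC1C=C1`. Reading one drawing against the other gives the list of changes. C5-C1 forms. N6-H1 forms. C1-H1 breaks. C5-N6 drops to a single bond. The terminal double bond of the alkene and the small ring are drawn the same on both sides. The four reacting atoms C1, H1, N6 and C5 make up a ring of four atoms at the transition state.

Three questions are open. Do these bonds change in one go, or one after the other? Where on the path does the transition state lie? How high is the barrier?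

Two conventions come before any number. For the energies, energies are given in electronic energy at B3LYP-D3(BJ)/def2-SVP in the gas phase, unless something else is named, and a barrier is counted from the complex of the two partners. For the bonds, by bond order is meant the Wiberg bond order in the IAO basis.

Now walk along the path from the reactant end. The place to stop is around the middle of the stretch, and the things to look at there are the distance from C5 to C1 and whether H1 still belongs to its carbon. In the computed path, 49% into the stretch of the path in which the bonds change, the electronic energy at B3LYP-D3(BJ)/def2-SVP in the gas phase stands at 55.8 kcal/mol above the complex of the two partners; C5-C1 is 1.79 Å long (bond order 0.48), N6-H1 is 1.85 Å long (0.04), C1-H1 is 1.11 Å long (0.74).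

The next thing to watch is the hydrogen H1, which has to get from carbon to nitrogen across the four-membered ring. On the way comes the top of the energy profile, and the transition state comes at 70% of the stretch of the path in which the bonds change. A stop just beyond the top shows where H1 stands between C1 and N6, and what the carbon-carbon contact looks like by then. Here, 75% into the stretch of the path in which the bonds change, the electronic energy at B3LYP-D3(BJ)/def2-SVP in the gas phase stands at 60.7 kcal/mol above the complex of the two partners; C5-C1 is 1.65 Å long (bond order 0.75), N6-H1 is 1.45 Å long (0.38), C1-H1 is 1.37 Å long (0.36).

That leaves the question of sequence between the new carbon-carbon bond and the two bonds to hydrogen. For the breaking bond, along the path C5-C1 changes before C1-H1. For the new bond to nitrogen, along the path C5-C1 changes before N6-H1.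

Last, the height of the climb, the number a synthetic chemist asks for. The path's own top corresponds to a barrier of 62.8 kcal/mol in electronic energy above the complex of the two partners at B3LYP-D3(BJ)/def2-SVP in the gas phase. Energies recomputed on the same geometries yield a barrier of 67.2 kcal/mol in electronic energy above the complex of the two partners at ωB97M-V/def2-TZVP//B3LYP-D3(BJ)/def2-SVP in the gas phase.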